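`[CH:6]#[CH:9].COC(=O)c1ccc([S:2][OH:8])cc1>>COC(=O)c1ccc([S@:2]([CH:9]=[CH2:6])=[O:8])cc1`

`[CH:6]#[CH:9].COc1ccc([S:2][OH:8])cc1>>COc1ccc([S@:2]([CH:9]=[CH2:6])=[O:8])cc1`

Read from left to right, both reactions drawn here are of one class: each is a syn addition of a sulfenic acid to an alkyne over five centres, giving the vinyl sulfoxide.

One group is swapped between these two drawings and nothing else: on the benzene ring, the 4-(methoxycarbonyl)phenyl member carries a methyl ester, joined through its carbonyl carbon, and the 4-methoxyphenyl member carries a methoxy group, joined through its oxygen. That group stands on no reacting atom and next to none. It is further off, on the ring carbon opposite the one that holds S2. Everything else is common to the two members. One partner is acetylene, the plainest alkyne, with C6 and C9 each bearing one hydrogen. The other is an aryl sulfenic acid: S2 sits on the ring and holds a hydroxyl group made up of O8 and H8. Two bonds form and one breaks: C6-H8 forms, C9-S2 forms and O8-H8 breaks. C6-C9, a triple bond in acetylene, stands as a double bond in the product. O8 stays on S2, now as the sulfoxide oxygen. Each product is an aryl vinyl sulfoxide: S2 carries the substituted ring, O8 and a vinyl group attached through C9, and C6 is the end methylene carbon.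

Electronic energy and the level B3LYP-D3(BJ)/def2-SVP apply to every barrier here; no lower barrier is named where the two lie within 1.0 kcal/mol; no structure is optimised anew in the solvent model: the geometries are the gas-phase ones; either member's barrier starts from the separated molecules.

For the 4-(methoxycarbonyl)phenyl member the barrier in the gas phase is 8.6 kcal/mol, for the 4-methoxyphenyl member it is 7.3 kcal/mol, a gap of 1.3 kcal/mol with the 4-methoxyphenyl member as the lower.

In a conductor-like polarizable continuum model of acetonitrile, the 4-(methoxycarbonyl)phenyl member has a barrier of 12.2 kcal/mol and the 4-methoxyphenyl member one of 10.5 kcal/mol: the 4-methoxyphenyl member has the lower barrier, by 1.7 kcal/mol.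

Set against the gas phase, the conductor-like model of acetonitrile moves the 4-(methoxycarbonyl)phenyl member's barrier by +3.6 kcal/mol and the 4-methoxyphenyl member's by +3.2 kcal/mol; with its sign, as the 4-methoxyphenyl member's barrier less the 4-(methoxycarbonyl)phenyl member's, the gap reads -1.3 kcal/mol and then -1.7 kcal/mol: a move of 0.4 kcal/mol.

Among 212 counted pairs that 169 reactions of the class form, by size, the median move is 2.8 kcal/mol for a barrier and 0.3 kcal/mol for a gap, and eight gaps of ten move by 0.8 kcal/mol or less; where the gap is called in the gas phase, in 99 pairs, the order holds in the conductor-like model of acetonitrile in 84, turns in none and is too close to call in 15; this pair is one of those counted.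

When a further pair of the class is taken up, the gap in the gas phase carries over to the conductor-like model of acetonitrile as it is, within 0.8 kcal/mol in eight cases of ten; a single barrier is another matter: its median move, 2.8 kcal/mol, is at least twice the gap's, 0.3 kcal/mol; these numbers are on the change of medium alone, not on how true the continuum model is.

With 0.4 kcal/mol, the move of this pair's gap lies within the allowance of 0.8 kcal/mol; and the order stands: the lower barrier is the 4-methoxyphenyl member's in the gas phase and in the conductor-like model of acetonitrile.

How often such an estimate holds was counted on some computed cases of the class; for further cases it may hold less often.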